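The question is how high the barrier of the step `CCC(=O)[C:6]#[N+:3][S-:1].CS[CH:8]=[CH2:2]>>CCC(=O)[C:6]1=[N:3][S:1][CH2:2][C@H:8]1SC` lies and what its transition state looks like.

The forecaster pictured a linear dipole with its negative charge on the terminal sulfur adding across a carbon-carbon double bond. As drawn, from left to right, this step is a 1,3-dipolar cycloaddition of a nitrile sulfide to an alkene. In the names used from here on, partner A is `CCC(=O)[C:6]#[N+:3][S-:1]`, which bears S1, N3 and C6, and partner B is `[CH2:2]=[CH:8]SC`, which bears C2 and C8. The acyl group stands on C6 and the methylthio group stands on C8. As drawn, two bonds form, C6-C8 and S1-C2, while C8-C2 drops to a single bond and C6-N3 drops to a double bond. The product holds a five-membered ring.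

The forecaster reasoned that the acyl group would lower the empty orbital of the dipole and make C6 the electrophilic end. It reasoned that the methylthio group would concentrate nucleophilic character on C2. The forecaster judged this matching to be the less natural one, since C2 would bond to S1 and not to C6. It expected the substituted carbon C8 to have to approach the acyl-bearing C6. The forecaster thought that nitrile sulfides should be reactive dipoles. It thought that the large and polarizable sulfur end should bond readily over long distances. It guessed a value for the barrier from these opposing points, counting in the cost of organizing the two partners.

For the geometry, the forecaster reasoned that bringing S1 toward C2 would build positive character at C8 for the methylthio group to stabilize. It expected S1-C2 to be the more advanced bond, and it expected C6-C8 to remain long. It thought that sulfur-carbon bonds should be long in any case, and it guessed a distance for each forming bond. The forecaster concluded that bond formation should be developed enough for a central transition state.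

Now to the calculation. What follows is free energy (harmonic, 1 M) at ωB97M-V/def2-TZVP on geometries from B3LYP-D3(BJ)/def2-SVP in the gas phase wherever nothing else is named, with each barrier counted from the complex of the two partners. Computed across the levels tried, the barrier in free energy (harmonic, 1 M) above the complex of the two partners in the gas phase, always with the saddle point and the minima on both sides as optimised at B3LYP-D3(BJ)/def2-SVP, comes to 12.9 kcal/mol at B3LYP-D3(BJ)/def2-SVP, 12.0 kcal/mol at B3LYP-D3(BJ)/6-31G(d), 13.7 kcal/mol at B3LYP-D3(BJ)/def2-TZVP, 16.6 kcal/mol at ωB97X-D/6-311+G(d,p) and 15.6 kcal/mol at ωB97M-V/def2-TZVP. On the height of the climb, the blind forecast of 18.0 kcal/mol for the barrier in free energy (harmonic, 1 M) above the complex of the two partners at ωB97M-V/def2-TZVP//B3LYP-D3(BJ)/def2-SVP in the gas phase came out 2.4 kcal/mol too high. Over the whole step the calculation arrives at a -43.6 kcal/mol reaction energy in free energy (harmonic, 1 M) between the minima at the two ends of the path at ωB97M-V/def2-TZVP//B3LYP-D3(BJ)/def2-SVP in the gas phase.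

The saddle point has a single imaginary frequency of 344i cm-1, and the path has a single stage. In that motion, C6-C8 makes up 77% of the stretching of the two forming bonds in the imaginary mode, and S1-C2 makes up 23% of the stretching of the two forming bonds in the imaginary mode. The first length to read is that of the carbon-carbon contact: the optimised structure has a C6-C8 distance of 2.18 Å at the transition state, and the path ends with a C6-C8 distance of 1.52 Å at the product end of the path. The blind forecast of 2.45 Å for C6-C8 at the transition state came out 0.27 Å too long. The contact at the sulfur end stands at an S1-C2 distance of 2.83 Å, and the path ends with an S1-C2 distance of 1.85 Å at the product end of the path. For this second contact, the blind forecast of 2.35 Å for S1-C2 at the transition state came out 0.48 Å too short.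

Next come the orbitals of the two partners: the gap from the HOMO of partner A to the LUMO of partner B at B3LYP-D3(BJ)/def2-SVP, 6.6 eV, is larger than the gap from the HOMO of partner B to the LUMO of partner A at B3LYP-D3(BJ)/def2-SVP, 3.1 eV. The charges are IAO charges and the bond orders are of Wiberg's kind, in the IAO basis, at B3LYP-D3(BJ)/def2-SVP. Charge moves between the partners at the saddle point: partner B has given up 0.05 e of charge at the transition state, and partner A has taken up 0.05 e of charge at the transition state. The cost of reshaping the partners is next, and the electronic distortion energy of partner A at B3LYP-D3(BJ)/def2-SVP in the gas phase, 15.2 kcal/mol, is larger than that of partner B, 4.2 kcal/mol. Set against this stands an electronic interaction energy of -19.2 kcal/mol between the two distorted partners at the transition state at B3LYP-D3(BJ)/def2-SVP in the gas phase.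

How far have the bonds come? The saddle point carries a C6-C8 bond order of 0.29 at the transition state and an S1-C2 bond order of 0.24. Beside these two stand a C6-N3 bond order of 2.09 and a C8-C2 bond order of 1.65. In terms of progress, C6-C8 has made 29% of its change in bond order, and S1-C2 has made 24% of its change in bond order. Over both new bonds, the two forming bonds have made 27% of their change in bond order on average, and the calculation assigns a synchronicity of 0.90 at the transition state. As to the position of the saddle point along the path, the blind forecast that the transition state would be central does not hold: the saddle point is early.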